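`C[N-:5][N+:3]#[C:8]c1ccc([N+](=O)[O-])cc1.CC(=O)[C:1]#[CH:9]`

Two bonds have to be made, C8-C9 and N5-C1, and the drawing shows none that has to be broken outright. Each of the two new bonds joins one partner to the other. The reaction as drawn is `C[N-:5][N+:3]#[C:8]c1ccc([N+](=O)[O-])cc1.CC(=O)[C:1]#[CH:9]>>CC(=O)[c:1]1[n:5](C)[n:3][c:8](-c2ccc([N+](=O)[O-])cc2)[cH:9]1`. The step drawn here, read from left to right, is a 1,3-dipolar cycloaddition of a nitrile imine to an alkyne.

Read the two partners atom by atom. In `C[N-:5][N+:3]#[C:8]c1ccc([N+](=O)[O-])cc1` the chain runs from a methyl group on N5 through N3 to C8. N5 is drawn with a minus sign and N3 with a plus sign, and N3 is triply bonded to C8, which carries the benzene ring with its nitro group. In `[CH:9]#[C:1]C(C)=O` a triple bond joins C1 to C9; C1 bears the acetyl group and C9 bears the terminal hydrogen. The open ends of the first partner are N5 and C8, and the ends of the triple bond are C1 and C9.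

The product `CC(=O)[c:1]1[cH:9][c:8](-c2ccc([N+](=O)[O-])cc2)[n:3][n:5]1C` holds a five-membered ring with two nitrogen atoms side by side. In the labelled drawing the ring runs C1, N5, N3, C8, C9. The acetyl group stands on C1, next to N5, and the benzene ring stands on C8. C8-N3 and C9-C1 are triple bonds on the left and ring bonds on the right. The nitro group, the acetyl group and the methyl group stand on the right as they stand on the left, and no atom is lost or gained.

What has to be followed is the distance in each of the two pairs, C8 with C9 and N5 with C1. What follows is electronic energy at B3LYP-D3(BJ)/def2-SVP in the gas phase wherever nothing else is named, with each barrier counted from the complex of the two partners. Charges are IAO charges and bond orders are Wiberg bond orders in the IAO basis. How far apart do these atoms stand at the opening point of the stretch? In the calculation, 2% into the stretch of the path in which the bonds change, the electronic energy at B3LYP-D3(BJ)/def2-SVP in the gas phase stands at 4.0 kcal/mol above the complex of the two partners; C8-C9 is 2.53 Å long (bond order 0.10), N5-C1 is 2.79 Å long (0.05).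

Where on the way does the transition state stand? The transition state lies at 18% of the stretch of the path in which the bonds change. Judged by how far the bond changes have come at the transition state, 14% on average (under 40% early, over 60% late), the transition state is early; the per cent of the stretch says where it lies on the way, which is another measure.

How high is it? The climb comes out as a barrier of 5.4 kcal/mol in electronic energy above the complex of the two partners at B3LYP-D3(BJ)/def2-SVP in the gas phase. Beside it stands a barrier of 7.3 kcal/mol in electronic energy above the complex of the two partners at ωB97M-V/def2-TZVP//B3LYP-D3(BJ)/def2-SVP in the gas phase.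

Now the two new bonds themselves. Do C8-C9 and N5-C1 change together, or one after the other? Along the path N5-C1 lags behind C8-C9. In numbers, C8-C9 is half changed at 39% of the stretch of the path in which the bonds change, and N5-C1 is half changed at 65% of that stretch. Along the path the bonds change in one stage.

What stands at C8-C9 and N5-C1 near the close of that stretch? 97% into the stretch of the path in which the bonds change, the electronic energy at B3LYP-D3(BJ)/def2-SVP in the gas phase stands at 82.8 kcal/mol below the complex of the two partners; C8-C9 is 1.46 Å long (bond order 1.22), N5-C1 is 1.46 Å long (1.15). The point at 97% of that stretch is not the path's end: its energy stands 29.0 kcal/mol above the minimum at the product end of the path. The calculation finds a -111.8 kcal/mol reaction energy in electronic energy between the minima at the two ends of the path at B3LYP-D3(BJ)/def2-SVP in the gas phase.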